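`COc1cccc(/[N:2]=[CH:7]/[O:6][c:5]2ccccc2)c1>>COc1cccc([N:2]([CH:7]=[O:6])[c:5]2ccccc2)c1`

`N#Cc1ccc(/[N:2]=[CH:7]/[O:6][c:5]2ccccc2)cc1>>N#Cc1ccc([N:2]([CH:7]=[O:6])[c:5]2ccccc2)cc1`

One class holds both reactions shown: taken from left to right as drawn, either one is a Chapman rearrangement.

In the 3-methoxyphenyl member and the 4-cyanophenyl member alike, the same chain of reacting atoms stands on the left-hand side: a phenyl ring is bonded through its ring carbon C5 to the oxygen O6, O6 is bonded to the carbon C7, and C7 carries one hydrogen and is joined by a double bond to the nitrogen N2. Each reaction has one molecule on the left-hand side and one on the right-hand side. On the right-hand side, N2 carries three single bonds: to C5 of the phenyl ring, to C7, and to the ring of the varied group. C7 there is a formyl carbon, bearing its hydrogen and a double bond to O6. The bond that the right-hand side has and the left-hand side has not is C5-N2, and the bond that is gone is C5-O6. O6-C7 rises to a double bond, and C7-N2 drops to a single bond. The one group changed from member to member is the aryl group on N2: 3-methoxyphenyl in the one, 4-cyanophenyl in the other. On both sides of each reaction this aryl group is bonded directly to N2 through a ring carbon, on an atom whose bonds change. The methoxy group stands meta to that ring carbon and the cyano group para to it, each further off from the reacting atoms.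

Neither the kind of energy nor the level changes: each number is an electronic reaction energy at B3LYP-D3(BJ)/def2-SVP; reactants and products keep their gas-phase structures, and the solvent model is applied to these in a single-point calculation; a difference of 1.0 kcal/mol or less is too close to call; above that, the lower reaction energy is the more negative or less positive one; both reaction energies are defined alike: the difference between the reactant and the product, each at its lowest located minimum, with the left-hand side subtracted. In the gas phase, -18.2 kcal/mol is computed as the reaction energy of the 3-methoxyphenyl member, -17.6 kcal/mol as that of the 4-cyanophenyl member, 0.6 kcal/mol from each other: no lower member is named. For the reaction energy in a conductor-like polarizable continuum model of toluene the calculation returns -19.1 kcal/mol for the 3-methoxyphenyl member and -18.0 kcal/mol for the 4-cyanophenyl member, so that the 3-methoxyphenyl member lies 1.1 kcal/mol lower. The difference, the 4-cyanophenyl member's reaction energy less the 3-methoxyphenyl member's, is itself a reaction energy: that of a formal exchange, the 4-cyanophenyl member's reaction run forwards and the 3-methoxyphenyl member's run backwards. Putting the conductor-like model of toluene in place of the gas phase shifts the 3-methoxyphenyl member's reaction energy by -0.9 kcal/mol and the 4-cyanophenyl member's by -0.4 kcal/mol; the difference reads +0.6 kcal/mol in the gas phase and +1.1 kcal/mol in the conductor-like model of toluene and so changes by 0.5 kcal/mol. For 178 pairs from 132 reactions of the class, the median shift of a reaction energy is 0.7 kcal/mol in size, the median change of a difference 0.2 kcal/mol; eight in ten differences change by 0.5 kcal/mol or less; a lower member can be named in the gas phase in 67 pairs: in the conductor-like model of toluene the same member is lower in 53, the other in none, and the call is too close in 14; this pair was itself counted. Given a further pair from this class, the difference in the conductor-like model of toluene can be put equal to the one in the gas phase, a rule that is off by 0.5 kcal/mol or less eight times out of ten; the lower member stays the lower in 53 of 67 pairs that can be ranked; one reaction energy alone shifts by 0.7 kcal/mol in the median, at least double the 0.2 kcal/mol of a difference; the accuracy of the continuum model is not what these counts test. This pair: a change of 0.5 kcal/mol in the difference, within the 0.5 kcal/mol that covers eight pairs in ten; and a ranking is possible in the conductor-like model of toluene (the 3-methoxyphenyl member lower) but not in the gas phase.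

How often such an estimate holds was counted on some computed cases of the class; for further cases it may hold less often.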